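`CC[C:6]#[N+:8][N-:4]C.O=[N+]([O-])c1ccc([C:5]#[CH:1])cc1>>CC[c:6]1[n:8][n:4](C)[cH:1][c:5]1-c1ccc([N+](=O)[O-])cc1`

`CC[C:6]#[N+:8][N-:4]C.COB(OC)[C:5]#[CH:1]>>CC[c:6]1[n:8][n:4](C)[cH:1][c:5]1B(OC)OC`

Taken from left to right as drawn, the one reaction is a 1,3-dipolar cycloaddition of a nitrile imine to an alkyne and so is the other.

The same nitrile imine stands on the left-hand side of the 4-nitrophenyl member and of the dimethoxyboryl member: C6 carries an ethyl group and a triple bond to N8, which bears a formal positive charge, and N8 is bonded to N4, which bears a formal negative charge and a methyl group. Its partner on that side is in each case a terminal alkyne, with C5 triple-bonded to C1 and one hydrogen on C1. The right-hand side holds a single molecule, a ring of five atoms in the sequence C6, N8, N4, C1, C5, with no formal charge on N8 or N4. The right-hand side has two bonds that the left-hand side has not: C6-C5 and N4-C1. No bond breaks as drawn: the triple bonds C6-N8 and C5-C1 of the left-hand side are ring bonds on the right-hand side, and each of these atom pairs stays joined. The one group changed is the substituent on C5. In the 4-nitrophenyl member, a ring carbon of a benzene ring is bonded to C5, and a nitro group stands further off, para to that carbon. In the dimethoxyboryl member, a boron atom carrying two methoxy groups is bonded to C5. On both sides the group therefore sits on an atom whose bonds change: on the left-hand side at the substituted end of the alkyne, on the right-hand side on the ring carbon between C6 and C1.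

Lower means further towards the negative; at 1.0 kcal/mol or less apart, two reaction energies are too close to call; what is compared throughout is the electronic reaction energy in the gas phase; the structures of reactants and products were optimised once, at B3LYP-D3(BJ)/def2-SVP, and both levels use them; both reaction energies are defined alike: the difference between the separate, relaxed molecules of the two sides, with the left-hand side subtracted.

At B3LYP-D3(BJ)/def2-SVP the 4-nitrophenyl member shows a reaction energy of -112.2 kcal/mol, the dimethoxyboryl member one of -109.4 kcal/mol; the 4-nitrophenyl member's reaction energy is the lower of the two, by 2.8 kcal/mol.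

The 4-nitrophenyl member has a reaction energy of -104.0 kcal/mol at B3LYP-D3(BJ)/def2-TZVP, the dimethoxyboryl member one of -100.6 kcal/mol: a difference of 3.4 kcal/mol, and the 4-nitrophenyl member lies lower.

On paper, the dimethoxyboryl member's reaction forwards and the 4-nitrophenyl member's backwards add up to an exchange, whose energy is the dimethoxyboryl member's reaction energy less the 4-nitrophenyl member's.

The step from B3LYP-D3(BJ)/def2-SVP to B3LYP-D3(BJ)/def2-TZVP changes the reaction energy of the 4-nitrophenyl member by +8.2 kcal/mol and that of the dimethoxyboryl member by +8.8 kcal/mol; that takes the difference from +2.8 kcal/mol to +3.4 kcal/mol: a change of 0.6 kcal/mol.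

The count for this class covers 114 pairs built from 136 reactions: a reaction energy shifts by 8.6 kcal/mol in the median, a difference by 0.5 kcal/mol (sizes only); eight in ten differences change by 0.9 kcal/mol at most; a lower member can be named at B3LYP-D3(BJ)/def2-SVP in 87 pairs: at B3LYP-D3(BJ)/def2-TZVP the same member is lower in 85, the other in none, and the call is too close in 2; this pair is part of that count.

For one more pair from the class, the difference at B3LYP-D3(BJ)/def2-SVP serves as the estimate at B3LYP-D3(BJ)/def2-TZVP, to within 0.9 kcal/mol eight times out of ten; in 85 of the 87 ranked pairs the lower member stays the same; for a single reaction energy the median shift is 8.6 kcal/mol, two times the difference's 0.5 kcal/mol or more; the counts compare one setting with the other and give no verdict on either level.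

The rule, applied to this pair, misses by 0.6 kcal/mol, within the 0.9 kcal/mol allowed; the ranking is the same both times: the 4-nitrophenyl member lies lower at B3LYP-D3(BJ)/def2-SVP and at B3LYP-D3(BJ)/def2-TZVP.

How often such an estimate holds was counted on some computed cases of the class; for further cases it may hold less often.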